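`CC(C)/[CH:6]=[S+:5]/[O-:1].C/[CH:3]=[CH:9]/C(F)(F)F`

Two bonds have to be made here, C6-C3 and O1-C9, and no bond has to be broken outright: C6-S5 drops to a single bond, and C3-C9 drops to a single bond. We write the step down as it stands on the board: `CC(C)/[CH:6]=[S+:5]/[O-:1].C/[CH:3]=[CH:9]/C(F)(F)F>>CC(C)[C@@H:6]1[S:5][O:1][C@H:9](C(F)(F)F)[C@H:3]1C`. As drawn, from left to right, this step is a 1,3-dipolar cycloaddition of a sulfine (a thiocarbonyl oxide) to an alkene.

Let us take the left side slowly and read it atom by atom. In `CC(C)/[CH:6]=[S+:5]/[O-:1]` we have a chain of three heavy atoms, C6, S5 and O1. C6 carries the isopropyl group and one hydrogen and is doubly bonded to S5. S5 bears the formal positive charge, and O1, at the far end of the chain, bears the formal negative charge. The other molecule, `C/[CH:3]=[CH:9]/C(F)(F)F`, has its double bond between C3 and C9. C3 carries the methyl group, C9 carries the trifluoromethyl group, and each of the two holds one hydrogen.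

So the ends of the chain are C6 and O1, and the ends of the double bond are C3 and C9. The new bonds pair C6 with C3 and O1 with C9, so a ring closes. On the right of the board stands `CC(C)[C@@H:6]1[S:5][O:1][C@H:9](C(F)(F)F)[C@H:3]1C`, and we can walk round its ring of five atoms: C6, S5, O1, C9, C3, and back to C6. C6 keeps the isopropyl group, C3 keeps the methyl group, and C9 keeps the trifluoromethyl group. The formal charges are gone from S5 and O1, and those two atoms stay joined inside the ring. The drawing also fixes the configuration at C6, C3 and C9. The transition state of the path we follow is exo, and its reacting atoms form a ring of five.

That much the drawing gives us, and the rest belongs to the calculation. For our accounting, energies are given in electronic energy at B3LYP-D3(BJ)/def2-SVP in the gas phase, unless something else is named, and a barrier is counted from the complex of the two partners. The bond orders are of Wiberg's kind, in the IAO basis and the charges are IAO charges.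

Let us put a finger on C6 with C3 and on O1 with C9: at 4% of the stretch of the path in which the bonds change the electronic energy at B3LYP-D3(BJ)/def2-SVP in the gas phase is 11.3 kcal/mol above the complex of the two partners, with C6-C3 at 2.71 Å (bond order 0.06), O1-C9 at 2.57 Å (0.06).

Where along the path does the transition state lie? The transition state lies at 49% of the stretch of the path in which the bonds change. Judged by how far the bond changes have come, the transition state is early. Along the path the bonds change in one stage.

How high does that transition state stand? The calculation gives a barrier of 20.7 kcal/mol in electronic energy above the complex of the two partners at B3LYP-D3(BJ)/def2-SVP in the gas phase. Beside it stands a barrier of 28.4 kcal/mol in electronic energy above the complex of the two partners at ωB97M-V/def2-TZVP//B3LYP-D3(BJ)/def2-SVP in the gas phase.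

Then we look once more at C6 with C3 and at O1 with C9: at 76% of the stretch of the path in which the bonds change the electronic energy at B3LYP-D3(BJ)/def2-SVP in the gas phase is 8.7 kcal/mol above the complex of the two partners, with C6-C3 at 1.90 Å (bond order 0.78), O1-C9 at 1.84 Å (0.69).

The point at 76% of that stretch is not the path's end: its energy stands 41.2 kcal/mol above the minimum at the product end of the path. For the step as drawn we have a reaction energy in electronic energy between the minima at the two ends of the path at B3LYP-D3(BJ)/def2-SVP in the gas phase that comes to -32.5 kcal/mol. Endo and exo go by the alkene's methyl group here, and not by its trifluoromethyl group. The def2-SVP basis is too small for the bonds of oxidised sulfur. On the same geometries the more reliable ωB97M-V/def2-TZVP gives this step a reaction energy of -27.4 kcal/mol.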